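On seeing `CC[C:5](C(=O)OC)=[N+:3]=[N-:2].CO[C:6]#[CH:9]>>CC[C@:5]1(C(=O)OC)[N:3]=[N:2][CH:9]=[C:6]1OC`, the forecaster reasoned that the ester group on C5 would leave the dipole short of electrons, with the terminal nitrogen N2 as its strongest electrophilic site.

The step drawn here, read from left to right, is a 1,3-dipolar cycloaddition of a diazo compound to an alkyne. Partner A is `CC[C:5](=[N+:3]=[N-:2])C(=O)OC`, which bears N2, N3 and C5, and partner B is `[CH:9]#[C:6]OC`, which bears C6 and C9. C5 bears no hydrogen and carries the ethyl group, the ester group and N3, while N2 stands at the far end of the diazo unit. On the other molecule C6 carries the methoxy group and C9 carries only hydrogen. The new bonds C5-C6 and N2-C9 form, and the drawn product is a ring of five atoms: C5, N3, N2, C9 and C6. That product has one double bond between N3 and N2 and another between C9 and C6.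

The methoxy group on C6 should push electron density onto the unsubstituted terminal carbon C9, making it the nucleophilic end of the alkyne. The forecaster concluded that the main interaction would run from C9 to N2. The forecaster argued that C6 would carry little frontier density, so C5-C6 should trail N2-C9. The forecaster expected N2-C9 to be the short contact at the transition state and C5-C6 the long one. The forecaster reasoned that the polarized pairing would ease the barrier, while the quaternary carbon forming at C5 and the loss of alkyne linearity should add some cost. A strongly exothermic closure with long forming bonds and a slightly bent alkyne should place the transition state early on the path.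

The structures alone settle which atoms meet, and the remaining questions belong to the calculation. Along the path the bonds change in one stage. In the transition state examined here the reacting atoms form a ring of five atoms, with the ester carbonyl s-trans: its oxygen lies on the side of its bond to C5 away from the double bond C5-N3.

The lengths of the two new contacts come next. The optimised saddle point has C5-C6 at 2.21 Å at the transition state, against C5-C6 at 1.50 Å at the product end of the path. The blind forecast of 2.60 Å for C5-C6 at the transition state came out 0.39 Å too long. At the nitrogen end of the ring the same structure has N2-C9 at 2.30 Å, against N2-C9 at 1.41 Å at the product end of the path. The blind forecast of 2.22 Å for N2-C9 at the transition state came out 0.08 Å too short, which counts as a hit.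

Lengths give one measure of progress, and electron counts give a second. Bond orders are Wiberg bond orders in the IAO basis and charges are IAO charges, at B3LYP-D3(BJ)/def2-SVP. The bond order of C5-C6 at the transition state, 0.28, and that of N2-C9, 0.26, are about the same. Within the two molecules the saddle point has a C5-N3 bond order of 1.23 at the transition state, a C6-C9 bond order of 2.45 and an N3-N2 bond order of 2.32. C5-C6 has covered 29% of the way to its product bond order, and N2-C9 has covered 23% of the way to its product bond order. The forecaster's guess that C5-C6 would trail N2-C9 and be the longer contact does not hold. On average the two forming bonds stand at 26% of their change in bond order. As to its position on the path, the blind forecast that the transition state would be early holds: the transition state is early.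

What passes between the molecules by this stage can be stated directly. Partner A has given up 0.10 e of charge at the transition state, and partner B has taken up 0.10 e of charge at the transition state. The charges on the four atoms that meet can be followed one at a time. The calculation sets -0.11 e on C5 at the reactant end of the path beside -0.02 e on C5 at the transition state. For the terminal nitrogen there is -0.09 e on N2 at the reactant end of the path beside -0.05 e on N2 at the transition state. On the alkyne the methoxy carbon has 0.16 e on C6 at the reactant end of the path beside 0.12 e on C6 at the transition state. Its neighbour has -0.34 e on C9 at the reactant end of the path beside -0.35 e on C9 at the transition state.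

The frontier orbitals of the separate molecules come next. Partner A has the HOMO of partner A at -6.4 eV at B3LYP-D3(BJ)/def2-SVP and the LUMO of partner A at -1.8 eV at B3LYP-D3(BJ)/def2-SVP. Partner B has the HOMO of partner B at -6.6 eV at B3LYP-D3(BJ)/def2-SVP and the LUMO of partner B at 1.3 eV at B3LYP-D3(BJ)/def2-SVP. The gap from the HOMO of partner A to the LUMO of partner B at B3LYP-D3(BJ)/def2-SVP, 7.7 eV, is larger than the gap from the HOMO of partner B to the LUMO of partner A at B3LYP-D3(BJ)/def2-SVP, 4.8 eV.

The remaining questions concern energy. The setting, unless another is named: electronic energy, ωB97M-V/def2-TZVP//B3LYP-D3(BJ)/def2-SVP, the gas phase, with a barrier measured from the separated molecules. What does it cost to bring each molecule into its shape at the saddle point? The electronic distortion energy of partner A at B3LYP-D3(BJ)/def2-SVP in the gas phase, 18.2 kcal/mol, is larger than that of partner B, 11.0 kcal/mol. Opposite this cost stands an electronic interaction energy of -16.3 kcal/mol between the two distorted partners at the transition state at B3LYP-D3(BJ)/def2-SVP in the gas phase. For the step as a whole, from one side of the arrow to the other, the calculation has a -59.1 kcal/mol reaction energy between the separate, relaxed molecules of the two sides, in electronic energy at ωB97M-V/def2-TZVP//B3LYP-D3(BJ)/def2-SVP in the gas phase.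

What does a continuum medium do to the climb? Going from the gas phase to a conductor-like polarizable continuum model of acetonitrile at B3LYP-D3(BJ)/def2-SVP, in electronic energy, raises the barrier, counted from the separated molecules, by 1.9 kcal/mol. Going from the gas phase to a conductor-like polarizable continuum model of toluene at B3LYP-D3(BJ)/def2-SVP, in electronic energy, raises the barrier, counted from the separated molecules, by 1.1 kcal/mol.

How high, then, is the barrier in the gas phase? One set of structures, the saddle point and the minima on both sides as optimised at B3LYP-D3(BJ)/def2-SVP, gives a barrier in electronic energy above the separated molecules in the gas phase of 12.8 kcal/mol at B3LYP-D3(BJ)/def2-SVP, 17.7 kcal/mol at ωB97X-D/6-311+G(d,p), 16.0 kcal/mol at ωB97X-D/def2-SVP, 19.7 kcal/mol at ωB97X-D/def2-TZVP and 16.2 kcal/mol at ωB97M-V/def2-TZVP. The blind forecast of 15.0 kcal/mol for the barrier in electronic energy above the separated molecules at ωB97M-V/def2-TZVP//B3LYP-D3(BJ)/def2-SVP in the gas phase came out 1.2 kcal/mol too low, which counts as a hit.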